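The problem as it is set: take the step `[H]/N=C(\C[C:9](C)([NH2:6])[CH3:7])[CH:3]=[O:2]>>[H]/N=C(\C/[C:9](C)=[N:6]/[H])[CH:3]([OH:2])[CH3:7]`. How high is its barrier, and what is its reaction energy? On the convention wanted: what follows is electronic energy at B3LYP-D3/TZVP in the gas phase wherever nothing else is named, with each barrier counted from the reactant as the data set optimised it on its own. The RGD1 data set gives the energies, at B3LYP-D3/TZVP; ours, on the set's geometries, are the bond orders and charges, at B3LYP-D3(BJ)/def2-SVP; the set assigned the saddle point to this reaction with a trained classifier, and it reports no path followed from it at a DFT level.

What has to be known at the beginning? Which bonds differ between the two drawn sides. In the reactant, C9 carries the methyl carbon C7 and the amine nitrogen N6, and N6 carries H6. C3 is the aldehyde carbon, doubly bonded to O2. In the product, C7 sits on C3 and the former H6 sits on O2. So C7-C3 forms and O2-H6 forms, while C9-C7 breaks and N6-H6 breaks. C9-N6 rises to a double bond, and C3-O2 drops to a single bond. The six reacting atoms make a ring of six at the saddle point.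

What would a solver say about the height who has only the structures? The forecaster reasoned that a methyl carbon bonded partly to two carbons at once should be a costly arrangement. It reasoned that carbon should bridge worse than hydrogen because its bonding is directional. The forecaster thought that the nitrogen lone pair and the aldehyde carbon would help, but that neither could make up for the poor bridging. The barrier was expected to be very high for a group transfer. For this case the calculation gives a barrier of 59.8 kcal/mol in electronic energy at B3LYP-D3/TZVP in the gas phase (above the reactant as the data set optimised it on its own). On the barrier: the blind forecast of 55.0 kcal/mol for the barrier in electronic energy at B3LYP-D3/TZVP in the gas phase (above the reactant as the data set optimised it on its own) was 4.8 kcal/mol too low.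

Where does the methyl carbon stand at the saddle point? The forecaster pictured it roughly equidistant from its two carbon partners. It expected the forming bond to be a little longer than the breaking one because the proton shift would be somewhat delayed. The calculated geometry has C7-C3 at 2.23 Å at the transition state and C9-C7 at 2.51 Å. On the forming carbon-carbon bond: the forecast of 2.20 Å for C7-C3 was 0.03 Å too short, which counts as a hit. On the breaking one: the forecast of 2.15 Å for C9-C7 was 0.36 Å too short.

How far has each bond changed in that one picture? A definition is needed here: by bond order is meant the Wiberg bond order in the IAO basis, by charge the IAO charge, at B3LYP-D3(BJ)/def2-SVP on the data set's geometries. On the two carbon-carbon bonds: C9-C7 stands at 72% of its change in bond order at the transition state, and C7-C3 stands at 36% of its change in bond order. What of the proton? The calculation finds N6-H6 at 1.04 Å and O2-H6 at 1.72 Å. In bond-order terms, N6-H6 stands at 14% of its change in bond order, and O2-H6 stands at 11% of its change in bond order. Is the methyl carbon charged while it sits between its partners? The calculation puts -0.57 e on C7, beside 0.25 e on C9 and 0.20 e on C3. How evenly do the four bonds share the change? The calculation gives a synchronicity of 0.59 at the transition state.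

What remains is the balance between the two sides. The calculation yields a reaction energy in electronic energy at B3LYP-D3/TZVP in the gas phase (between the molecules of the two sides, each as the data set optimised it on its own) that comes to -0.9 kcal/mol. For the way back it gives a 60.8 kcal/mol reverse barrier in electronic energy at B3LYP-D3/TZVP in the gas phase (above the product as the data set optimised it on its own).

In short: a barrier of 59.8 kcal/mol in electronic energy at B3LYP-D3/TZVP in the gas phase (above the reactant as the data set optimised it on its own); a reaction energy of -0.9 kcal/mol in electronic energy at B3LYP-D3/TZVP in the gas phase (between the molecules of the two sides, each as the data set optimised it on its own).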